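Note to self, start from the drawing: `C[S@:2]([CH2:4][CH3:1])=[N:3]S(=O)(=O)C(F)F>>[CH2:1]=[CH2:4].C[S:2][NH:3]S(=O)(=O)C(F)F`. S2 carries a methyl group, the ethyl group through C4, and N3 by a double bond. N3 carries the difluoromethylsulfonyl group. C1 is the methyl end of the ethyl group, and H1 is one of its hydrogens. Going across to the right, H1-N3 forms, H1-C1 breaks and C4-S2 breaks. C1-C4 rises to a double bond, and that piece leaves as its own molecule. S2 keeps its methyl group and stays on N3, and the sulfur-nitrogen bond is drawn double on the left and single on the right.

The step drawn here, read from left to right, is a syn elimination of a sulfilimine over five centres, the nitrogen taking the beta hydrogen, giving an alkene and a sulfenamide.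

The forecaster reasoned that N3 should act as an internal base and pull H1 off C1. The difluoromethylsulfonyl group should make that nitrogen a weaker base, and that should slow the removal of the proton. It would also stabilise the negative charge developing on nitrogen as the carbon-sulfur bond loosened. The forecaster judged that a sulfilimine nitrogen would still be a better internal base than a sulfoxide oxygen. The ethyl group should give no help, with no substituent to stabilise positive character at C4 or to acidify H1. The barrier should then lie somewhat below that of a plain sulfoxide. For the whole step, the forecaster reasoned that the bonds lost and gained would roughly cancel. It expected the products to end up above the reactant, since two molecules would replace one and the sulfur-nitrogen bond would lose its extra stabilisation.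

Time for energies. The setting, unless another is named: electronic energy, ωB97M-V/def2-TZVP//B3LYP-D3(BJ)/def2-SVP, the gas phase, with a barrier measured from the reactant at its lowest located minimum.

The climb to the saddle point comes out as a 36.9 kcal/mol barrier at ωB97M-V/def2-TZVP//B3LYP-D3(BJ)/def2-SVP in the gas phase, in electronic energy, above the reactant at its lowest located minimum. The blind forecast of 29.0 kcal/mol for the barrier in electronic energy above the reactant at its lowest located minimum at ωB97M-V/def2-TZVP//B3LYP-D3(BJ)/def2-SVP in the gas phase turned out 7.9 kcal/mol too low.

What about other levels? One set of structures, the saddle point and the minima on both sides as optimised at B3LYP-D3(BJ)/def2-SVP, gives a barrier in electronic energy above the reactant at its lowest located minimum in the gas phase of 25.0 kcal/mol at B3LYP-D3(BJ)/def2-SVP, 28.3 kcal/mol at B3LYP/6-31G(d), 35.8 kcal/mol at M06-2X/def2-TZVP, 33.1 kcal/mol at PBE0-D3(BJ)/def2-TZVP and 36.9 kcal/mol at ωB97M-V/def2-TZVP. Now each shift, one at a time. In electronic energy in the gas phase, the change from B3LYP-D3(BJ)/def2-SVP to B3LYP/6-31G(d)//B3LYP-D3(BJ)/def2-SVP raises the barrier, counted from the reactant at its lowest located minimum, by 3.3 kcal/mol. Next, in electronic energy in the gas phase, the change from B3LYP-D3(BJ)/def2-SVP to PBE0-D3(BJ)/def2-TZVP//B3LYP-D3(BJ)/def2-SVP raises the barrier, counted from the reactant at its lowest located minimum, by 8.1 kcal/mol. Then, in electronic energy in the gas phase, the change from B3LYP-D3(BJ)/def2-SVP to M06-2X/def2-TZVP//B3LYP-D3(BJ)/def2-SVP raises the barrier, counted from the reactant at its lowest located minimum, by 10.8 kcal/mol.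

Where does the step lead? The path ends at a reaction energy of 4.2 kcal/mol at ωB97M-V/def2-TZVP//B3LYP-D3(BJ)/def2-SVP in the gas phase, in electronic energy, between the minima at the two ends of the path. The same path also has a reaction energy of -4.4 kcal/mol at B3LYP-D3(BJ)/def2-SVP in the gas phase, in electronic energy, between the minima at the two ends of the path. The two sides stand at a reaction energy of 10.4 kcal/mol at ωB97M-V/def2-TZVP//B3LYP-D3(BJ)/def2-SVP in the gas phase, in electronic energy, between the separate, relaxed molecules of the two sides. The blind forecast of 4.0 kcal/mol for the reaction energy in electronic energy between the separate, relaxed molecules of the two sides at ωB97M-V/def2-TZVP//B3LYP-D3(BJ)/def2-SVP in the gas phase turned out 6.4 kcal/mol too low.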